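Question: for the rearrangement `CCO/[CH:9]=[CH:6]/[O:3][CH2:5]/[CH:8]=[CH:2]\C>>CCO[C@@H:9]([C@@H:2](C)[CH:8]=[CH2:5])[CH:6]=[O:3]`, how high is the barrier, and what does that word mean once the kind of energy and the starting point of the count are named?

Read the structures as drawn. In `CCO/[CH:9]=[CH:6]/[O:3][CH2:5]/[CH:8]=[CH:2]\C` the oxygen O3 links a vinyl part, C9 and C6, to an allyl part, C5, C8 and C2. C9 carries an ethoxy group, and C2 carries a methyl group across a cis double bond. C9-C2 forms and O3-C5 breaks. C6-O3 rises to a double bond, giving the aldehyde of `CCO[C@@H:9]([C@@H:2](C)[CH:8]=[CH2:5])[CH:6]=[O:3]`, and C5-C8 rises to a double bond, giving a terminal alkene. C9-C6 drops to a single bond, and C8-C2 drops to a single bond. The reacting atoms form a ring of six atoms at the transition state, a chair.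

The forecaster reasoned that the ethoxy group would change the barrier only slightly, if anything upward through lost conjugation of the dialkoxyalkene. It reasoned that the methyl group of the cis allyl part would have to stand pseudoaxial in the chair and would add a penalty. The barrier was therefore expected to lie somewhat above that of an unsubstituted allyl vinyl ether. For the reaction energy, the forecaster argued that the strong new carbonyl bond should make the step clearly exothermic. It thought that the stabilised reactant alkene and the monosubstituted product alkene would trim that release.

Now the convention: the level is ωB97M-V/def2-TZVP//B3LYP-D3(BJ)/def2-SVP in the gas phase and the energies are given in electronic energy, unless something else is named; a barrier is counted from the reactant at its lowest located minimum. For this saddle point the calculation gives a 29.4 kcal/mol barrier in electronic energy above the reactant at its lowest located minimum at ωB97M-V/def2-TZVP//B3LYP-D3(BJ)/def2-SVP in the gas phase. On the height of the climb, the blind forecast of 29.0 kcal/mol for the barrier in electronic energy above the reactant at its lowest located minimum at ωB97M-V/def2-TZVP//B3LYP-D3(BJ)/def2-SVP in the gas phase came out 0.4 kcal/mol too low, which counts as a hit. The blind forecast of -18.0 kcal/mol for the reaction energy in electronic energy between the separate, relaxed molecules of the two sides at ωB97M-V/def2-TZVP//B3LYP-D3(BJ)/def2-SVP in the gas phase came out 0.6 kcal/mol too high, which counts as a hit.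

Next, the kind of energy. With vibrations at their ground level included, going from electronic energy to electronic energy with zero-point energy at B3LYP-D3(BJ)/def2-SVP in the gas phase lowers the barrier, counted from the reactant at its lowest located minimum, by 1.5 kcal/mol. One kind further on, going from electronic energy to enthalpy at B3LYP-D3(BJ)/def2-SVP in the gas phase lowers the barrier, counted from the reactant at its lowest located minimum, by 2.0 kcal/mol. Then comes a 29.3 kcal/mol barrier in free energy (harmonic, 1 atm) above the reactant at its lowest located minimum at ωB97M-V/def2-TZVP//B3LYP-D3(BJ)/def2-SVP in the gas phase. The treatment of low modes after Grimme places the entropy of each vibration between that of a harmonic oscillator and that of a free rotor, closer to the rotor the softer the vibration, while zero-point energy and enthalpy stay harmonic. Treated in this way, the same saddle point has a 28.9 kcal/mol barrier in free energy (low modes after Grimme, 1 atm) above the reactant at its lowest located minimum at ωB97M-V/def2-TZVP//B3LYP-D3(BJ)/def2-SVP in the gas phase. With the other standard state the harmonic value is a 29.3 kcal/mol barrier in free energy (harmonic, 1 M) above the reactant at its lowest located minimum at ωB97M-V/def2-TZVP//B3LYP-D3(BJ)/def2-SVP in the gas phase.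

Finally, the starting point of the count. Following the path back from the saddle point ends in a minimum of its own, and from there the climb is a 27.5 kcal/mol barrier in electronic energy above the minimum at the reactant end of the path at ωB97M-V/def2-TZVP//B3LYP-D3(BJ)/def2-SVP in the gas phase.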